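Notes to self on the boat path of this allyl vinyl ether rearrangement. What the forecaster could see: the two structures, `[CH2:3]=[CH:6][O:8][C@H:1]([CH:2]=[CH2:4])c1ccccn1` going to `O=CCC/C=C/c1ccccn1`, the list of bonds that change, the method and the medium, and the fact that the six reacting atoms sit in a boat ring at the saddle point. What it could not see: any energy, any length, any bond order from the calculation.

Reading the drawing myself. The pyridyl ring hangs on C1, and C1 also carries O8 and the vinyl group with C2 and C4. O8 leads on to C6 and then to the terminal carbon C3. In the step O8-C1 breaks and C3-C4 forms. On the product side the aldehyde group holds C6 and O8, and the alkene between C1 and C2 stands next to the pyridyl ring.

Now the forecast. The forecaster reasoned that an aryl ring on C1 should stabilise whatever partial positive or radical character develops there as the bond to oxygen lengthens. It expected this to make the saddle point somewhat more dissociative than in the unsubstituted parent, with the carbon-oxygen bond stretched and the carbon-carbon contact still fairly long. The forecaster thought that the same stabilisation should take something off the barrier of the parent chair path. It expected the boat to pay for eclipsing of the two allylic fragments and for a flagpole-like contact, so that the boat would lie above the chair. Its barrier guess was built from those two corrections, one down and one up. With both bonds pictured as partly made and partly broken, the forecaster judged that the saddle point would lie in the middle of the reaction coordinate.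

On to the calculation, geometry to begin with. The optimised saddle point has a single imaginary frequency of 305i cm-1, and the path runs in one stage. The breaking bond starts from O8-C1 measuring 1.43 Å at the reactant end of the path, and at the top of the path the structure shows O8-C1 measuring 2.02 Å at the transition state. For this length, the forecast of 2.00 Å for O8-C1 is 0.02 Å shorter than the calculated value and counts as a hit. The other reacting contact is the carbon-carbon one, with C3-C4 measuring 2.61 Å. The forecast of 2.30 Å for C3-C4 is 0.31 Å shorter than the calculated value.

How far along is each bond? A convention to keep in mind: charges are IAO charges and bond orders are Wiberg bond orders in the IAO basis, at B3LYP-D3(BJ)/def2-SVP. The computed values are a bond order of 0.35 for O8-C1 at the transition state and a bond order of 0.21 for C3-C4. In terms of progress, O8-C1 has covered 62% of the way to its product bond order, while C3-C4 has covered 21% of the way to its product bond order. Over the pair, the two forming and breaking bonds have made 41% of their change in bond order on average. As to where the saddle point sits: the blind forecast that the transition state would be central holds: the saddle point is central.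

Energies come now, and for them the level is ωB97M-V/def2-TZVP//B3LYP-D3(BJ)/def2-SVP in the gas phase and the energies are given in electronic energy, unless something else is named; a barrier is counted from the reactant at its lowest located minimum. The step ends with a -19.2 kcal/mol reaction energy in electronic energy between the separate, relaxed molecules of the two sides at ωB97M-V/def2-TZVP//B3LYP-D3(BJ)/def2-SVP in the gas phase. The climb to the boat saddle point comes out as a 35.9 kcal/mol barrier in electronic energy above the reactant at its lowest located minimum at ωB97M-V/def2-TZVP//B3LYP-D3(BJ)/def2-SVP in the gas phase. Set against that number, the blind forecast of 29.0 kcal/mol for the barrier in electronic energy above the reactant at its lowest located minimum at ωB97M-V/def2-TZVP//B3LYP-D3(BJ)/def2-SVP in the gas phase lies 6.9 kcal/mol under the calculated value.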